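Two bonds have to be made in `O=[N+]([O-])c1ccc([C:5]#[N+:9][CH2-:6])cc1.C[C:3]#[CH:8]>>C[C:3]1=[CH:8][C:5](c2ccc([N+](=O)[O-])cc2)=[N:9][CH2:6]1`: C5-C8 and C6-C3. None is drawn as breaking. I read the left side. C5 carries the aryl ring, and the nitro group sits para to C5 on that ring. C5 is triply bonded to N9, and N9 is bonded to C6, a methylene end. N9 carries the formal plus charge and C6 the formal minus charge. Now the second partner, `[CH:8]#[C:3]C`. C3 bears the methyl group, C8 bears the hydrogen, and a triple bond joins them. So, as drawn, C5 bonds to the terminal carbon C8, and C6 bonds to C3, the carbon with the methyl group.

I read the right side. The ring holds C3, C8, C5, N9 and C6, five atoms. C5-N9 drops to a double bond. C8-C3 drops to a double bond. C6-N9 is drawn single on both sides. N9 is neutral in the drawing, with a double bond to C5 and a single bond to C6. C6 is a ring methylene, bonded to N9 and C3. The methyl group stays on C3, C8 keeps its hydrogen, and the drawing leaves the nitro group alone.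

As drawn, from left to right, this step is a 1,3-dipolar cycloaddition of a nitrile ylide to an alkyne.

Two things stay open for me, and I take them in turn. Where does the transition state lie? The transition state is reached at 26% of the stretch of the path in which the bonds change.

I fix my conventions now. The level is B3LYP-D3(BJ)/def2-SVP in the gas phase, the energies are given in electronic energy and a barrier is counted from the complex of the two partners, unless something else is named. Bond orders are Wiberg bond orders in the IAO basis and charges are IAO charges.

I look at C5-C8 and C6-C3 there. In the calculation, once 26% of the stretch of the path in which the bonds change lies behind, the electronic energy at B3LYP-D3(BJ)/def2-SVP in the gas phase has come to 13.5 kcal/mol above the complex of the two partners; C5-C8 measures 2.37 Å (bond order 0.22), C6-C3 measures 2.54 Å (0.20). That climb comes out as a barrier of 13.5 kcal/mol at B3LYP-D3(BJ)/def2-SVP in the gas phase, in electronic energy, above the complex of the two partners. Beside it stands a barrier of 15.1 kcal/mol at ωB97M-V/def2-TZVP//B3LYP-D3(BJ)/def2-SVP in the gas phase, in electronic energy, above the complex of the two partners.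

How far have the two forming bonds come at the transition state? At the transition state the two forming bonds stand, on average, at 20% of their change in bond order; under 40% counts as early and over 60% as late, so it is early; the per cent of the stretch measures something else, the place on the way.

Do C5-C8 and C6-C3 change together or one after the other? Along the path C6-C3 and C5-C8 change together. I want a figure for each of the two. C5-C8 has made half of its change by 50% of the stretch of the path in which the bonds change, and C6-C3 has made half of its change by 48% of that stretch. The path has a single stage.

Next I read C5-C8 and C6-C3 once again. The calculation shows that once 74% of the stretch of the path in which the bonds change lies behind, the electronic energy at B3LYP-D3(BJ)/def2-SVP in the gas phase has come to 29.1 kcal/mol below the complex of the two partners; C5-C8 measures 1.89 Å (bond order 0.83), C6-C3 measures 1.90 Å (0.82). From the point at 74% of that stretch the energy has 58.3 kcal/mol yet to fall to the minimum at the product end of the path. The calculation gives a reaction energy of -87.4 kcal/mol at B3LYP-D3(BJ)/def2-SVP in the gas phase, in electronic energy, between the minima at the two ends of the path.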